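The molecule holds a morpholine ring, a pyridine ring, a pyridine fused to an imidazole, and a terminal pyridine, strung together in a chain. The morpholine nitrogen is acylated by a carbonyl group that leads to the pyridine ring; an amino bridge joins that ring to the imidazole carbon lying between its nitrogens, and a further amino bridge joins the pyridine part of the fused pair to the terminal pyridine, which carries a trifluoromethyl group. Drawn out, it reads `C[C@@H]1O[C@H](C)[CH2:2][N:5]([C:1]([c:4]2cc(Nc3nc4cnc(Nc5ccc(C(F)(F)F)nc5)cc4[nH]3)nc[cH:3]2)=[O:6])[CH2:7]1`.

The motion is a rotation about the bond from carbon to nitrogen in a tertiary amide. At one end of this bond, C1 bears O6 and the pyridine carbon C4, and C3 sits beside C4 in that ring. At the other end, N5 bears the methylene carbons C2 and C7. Each of these leads through a methyl-bearing ring carbon to the ring oxygen, and the labels alone tell the two flanks apart.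

Behind the energies and coordinates stands a neural network potential named OrbMol v2.

The drawing leaves several questions open. Where do C2 and C7 stand before and after the turn, and where at its top? Does the axis itself change? Does the pyridine keep its place on C1? What does the passage cost, and is either end the lower? Does N5 keep its shape on the way?

C7 and C2 trade places: C7 is on the side of O6 at the outset, C2 at the finish. At the outset the torsion O6-C1-N5-C7 is about 0°, at the top -64°, at the finish about -155°. At the top C7 and C2 straddle the carbonyl plane and lean toward O6. C1-N5 passes from 1.36 Å through 1.43 Å at the top to 1.36 Å. C1-O6 is 1.22 Å at the outset, 1.21 Å at the top and 1.22 Å at the finish. C1-C4 turns as well on the way: at the outset the twist about C1-C4 (zero when flat) is about 50°, at the top about 0°, at the finish about 55°.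

Gas-phase electronic energy is meant, measured from the starting minimum.

The passage over the top requires a 15.5 kcal/mol barrier.

The path was followed from one starting conformer.

End minus start is 0.1 kcal/mol, too little to call one the lower.

The potential was trained to match ωB97M-V with def2-TZVPD.

At the top the sum of the three bond angles at N5 comes to about 340°; it is 356° at the outset and 356° at the finish.

Just one of the two paths over the top was followed.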